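`CC(C)(C)/[CH:8]=[CH:9]\[CH2:7][N:2]=[N+:1]=[N-:6]>>CC(C)(C)[C@H:8]([CH:9]=[CH2:7])[N:6]=[N+:1]=[N-:2]`

`c1ccc(/[CH:8]=[CH:9]\[CH2:7][N:2]=[N+:1]=[N-:6])cc1>>c1ccc([C@H:8]([N:6]=[N+:1]=[N-:2])[CH:9]=[CH2:7])cc1`

As drawn, from left to right, either reaction is a [3,3]-sigmatropic shift of an allylic azide (Winstein rearrangement).

The same reacting skeleton runs through the tert-butyl member and the phenyl member. Each reactant is an allylic azide: the methylene carbon C7 holds the azide through N2 and is joined to C9, which carries a double bond to C8. Within the azide, N1 stands in the centre, with N2 on one side and the terminal nitrogen N6 on the other. In both reactions the bond N6-C8 forms and the bond N2-C7 breaks, in the same step. C7-C9 rises to a double bond, and C9-C8 drops to a single bond. The one group that is changed stands on C8: a tert-butyl group in the tert-butyl member, a phenyl group in the phenyl member. C8 is itself a reacting atom, the carbon that takes up the new bond to N6. Each product is again an allylic azide: C8 holds the azide through N6, along with one hydrogen and the changed group, and C9 and C7 now form a terminal vinyl group. C8 is a stereocentre as drawn in each product.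

The level and the medium stay the same throughout: B3LYP-D3(BJ)/def2-SVP, in the gas phase; the two barriers have the same kind of zero: the reactant at its lowest located minimum; each structure is optimised at B3LYP-D3(BJ)/def2-SVP, and the harmonic frequencies are computed on it at the same level; gaps of 1.0 kcal/mol or less are left uncalled; 298.15 K and 1 atm, ideal gas, are the conditions of the free energies.

The tert-butyl member's barrier stands at 24.3 kcal/mol and the phenyl member's at 25.7 kcal/mol in electronic energy; the gap is 1.4 kcal/mol, and the lower barrier is the tert-butyl member's.

In free energy the barrier is 24.2 kcal/mol for the tert-butyl member and 25.5 kcal/mol for the phenyl member, a gap of 1.3 kcal/mol with the tert-butyl member as the lower.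

With the change of the kind of energy the tert-butyl member's barrier moves by -0.1 kcal/mol and the phenyl member's by -0.2 kcal/mol: the gap (the phenyl member's barrier less the tert-butyl member's) goes from +1.4 kcal/mol to +1.3 kcal/mol and so moves by 0.1 kcal/mol.

Taking the counted pairs of the class together, 107 pairs of 83 reactions, the sizes of the moves have these medians: 0.1 kcal/mol for a barrier, 0.3 kcal/mol for a gap; for eight of ten gaps the move is 0.6 kcal/mol or less; 93 of the pairs have a gap that is called in electronic energy: in free energy the order is kept in 88 of these, turned round in none and too close to call in 5; the count takes in this pair too.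

For a further pair of this class, the gap in free energy is estimated as the gap in electronic energy, plus or minus 0.6 kcal/mol in eight cases of ten; a barrier by itself moves by 0.1 kcal/mol in the median, no further than a gap (0.3 kcal/mol); these numbers leave aside how near the harmonic treatment comes to the truth.

With 0.1 kcal/mol, the move of this pair's gap lies within the allowance of 0.6 kcal/mol; the pair's order holds: the tert-butyl member has the lower barrier in electronic energy and in free energy.

How often such an estimate holds was counted on some computed cases of the class; for further cases it may hold less often.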